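The bonds to be made and broken, by atom label, can be read from this drawing: `[CH2:9]=[N+:3]=[N-:2].CC[C:8](C)=[S:6]>>CC[C@@:8]1(C)[N:2]=[N:3][CH2:9][S:6]1`. As drawn, from left to right, this step is a 1,3-dipolar cycloaddition of a diazo compound to a thiocarbonyl group. The left side holds two molecules. One is diazomethane, `[CH2:9]=[N+:3]=[N-:2]`, a chain of three atoms with the methylene carbon C9 at one end, N3 in the middle with a formal plus charge, and N2 at the other end with a formal minus charge. The other is a thioketone, `CC[C:8](C)=[S:6]`, whose carbon C8 carries a methyl group and an ethyl group and is double-bonded to the sulfur S6. The right side holds one molecule, `CC[C@@:8]1(C)[N:2]=[N:3][CH2:9][S:6]1`, a five-membered ring of S6, C9, N3, N2 and C8, with no formal charges. New in it are C9-S6 and N2-C8. C9-N3 drops to a single bond, and S6-C8 drops to a single bond. In the product C8 is a stereocentre, drawn with one fixed configuration. The comparison is of electronic energies in the gas phase; the geometries come from B3LYP-D3(BJ)/def2-SVP and stay the same at both levels; each reaction energy is taken between the separate, relaxed molecules of the two sides. From B3LYP-D3(BJ)/def2-SVP to B3LYP-D3(BJ)/def2-TZVP this step's reaction energy goes from -30.8 kcal/mol to -28.1 kcal/mol, a shift of +2.7 kcal/mol. Among the 71 steps counted for this class, shifts run from +2.7 kcal/mol to +4.6 kcal/mol in eight cases of ten, with a median of +3.5 kcal/mol; this step is among those counted and lies at the lower end of that span. Given a further step of the class, the class's rule gives its reaction energy at B3LYP-D3(BJ)/def2-TZVP as the one at B3LYP-D3(BJ)/def2-SVP plus 3.5 kcal/mol, with a margin of 1.1 kcal/mol (how far the span above reaches from its median); it is the shift's spread that the margin measures: how near either level comes to the true value is another matter. On this step: -30.8 kcal/mol plus 3.5 kcal/mol gives -27.3 kcal/mol; the value computed at B3LYP-D3(BJ)/def2-TZVP is -28.1 kcal/mol, a gap of 0.8 kcal/mol, inside the margin.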